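We start where the forecaster started, with the drawing on the board: `CC(=O)[C:6]#[N+:9][N-:7]C.CS[C:8]#[CH:3]>>CS[c:8]1[c:6](C(C)=O)[n:9][n:7](C)[cH:3]1`. The forecaster thought of the kind of step before anything else.

As drawn, from left to right, this step is a 1,3-dipolar cycloaddition of a nitrile imine to an alkyne.

Partner A is `C[N-:7][N+:9]#[C:6]C(C)=O`, which bears C6, N7 and N9, and partner B is `[CH:3]#[C:8]SC`, which bears C3 and C8.

Let us read the atoms off the drawing. On partner A, N9 stands between C6 and N7. C6 carries the acetyl group and N7 carries a methyl group. On partner B, C8 carries the methylthio group and C3 carries a hydrogen. C6-N9 and C8-C3 are the drawn triple bonds of the partners. We mark the new bonds in coloured chalk: C6-C8 forms and N7-C3 forms. The product as drawn holds a five-membered ring.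

Now we follow the forecaster along the board. The forecaster reasoned that the methylthio group would push electron density toward C3. It reasoned that this would leave C8 as the electrophilic end of partner B. The forecaster expected the acetyl group to pull density away from C6. So C6-C8 should be the more advanced forming bond and the shorter one at the transition state, and N7-C3 should stay the longer one.

For the height of the barrier, the forecaster argued that a dipole high in energy and a stabilised product ring would make the step easy. It argued that the acetyl group would lower the acceptor orbital of partner A. It argued that the methylthio group would raise the donor orbital of partner B. The forecaster concluded that the electronic match should be good, and it wrote down one value, counted from the complex of the two partners. The forecaster expected an early transition state with long forming bonds, since the closure of the ring should be strongly exothermic.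

Now we turn to the calculation and take the saddle point itself. It has a single imaginary frequency of 315i cm-1, and the path runs in one stage.

We put the distances up one at a time. The optimised structure has a C6-C8 distance of 2.41 Å at the transition state. The forecast of 2.22 Å for C6-C8 was 0.19 Å too short.

On the other side of the ring we read an N7-C3 distance of 2.37 Å. The forecast of 2.62 Å for N7-C3 was 0.25 Å too long.

For scale, the finished ring has a C6-C8 distance of 1.43 Å at the product end of the path and an N7-C3 distance of 1.37 Å.

We also want the frontier orbitals of the separate partners on the board. Partner B has the HOMO of partner B at -6.2 eV at B3LYP-D3(BJ)/def2-SVP, and partner A has the LUMO of partner A at -1.6 eV at B3LYP-D3(BJ)/def2-SVP. The gap from the HOMO of partner B to the LUMO of partner A at B3LYP-D3(BJ)/def2-SVP, 4.6 eV, is smaller than the gap from the HOMO of partner A to the LUMO of partner B at B3LYP-D3(BJ)/def2-SVP, 6.4 eV.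

Next we ask how high the climb to the saddle point is. Energies are given in electronic energy at ωB97M-V/def2-TZVP//B3LYP-D3(BJ)/def2-SVP in the gas phase and a barrier is counted from the complex of the two partners, unless something else is named. The calculation finds a -110.7 kcal/mol reaction energy in electronic energy between the minima at the two ends of the path at ωB97M-V/def2-TZVP//B3LYP-D3(BJ)/def2-SVP in the gas phase. The climb itself comes out as a barrier of 11.6 kcal/mol in electronic energy above the complex of the two partners at ωB97M-V/def2-TZVP//B3LYP-D3(BJ)/def2-SVP in the gas phase. The blind forecast of 11.0 kcal/mol for the barrier in electronic energy above the complex of the two partners at ωB97M-V/def2-TZVP//B3LYP-D3(BJ)/def2-SVP in the gas phase was 0.6 kcal/mol too low, which counts as a hit.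

That leaves the bonds themselves, and we need one convention for them: the charges are IAO charges and the bond orders are of Wiberg's kind, in the IAO basis, at B3LYP-D3(BJ)/def2-SVP. How far have the drawn triple bonds moved at the saddle point? We find a bond order of 2.02 for C6-N9 at the transition state and a bond order of 2.56 for C8-C3. Between the partners, partner A has given up 0.05 e of charge at the transition state. And the new bonds? The saddle point has a bond order of 0.19 for C6-C8 at the transition state and a bond order of 0.19 for N7-C3. On average the two forming bonds stand at 15% of their change in bond order. The blind forecast that the transition state would be early holds: this is an early transition state.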